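The groups at the reacting atoms can be read off the drawn reaction, `CC(=O)Oc1cc[c:9]([O:1]/[C:3](C(F)(F)F)=[N:2]/C)cc1>>CC(=O)Oc1cc[c:9]([N:2](C)[C:3](C(F)(F)F)=[O:1])cc1`. The step drawn here, read from left to right, is a Chapman rearrangement. The reactant, `C/[N:2]=[C:3](/[O:1][c:9]1ccc(OC(C)=O)cc1)C(F)(F)F`, is an imidate, and the product, `CC(=O)Oc1cc[c:9]([N:2](C)[C:3](=[O:1])C(F)(F)F)cc1`, is a tertiary amide. The two are isomers, and neither carries a formal charge. The reactant holds a single six-membered benzene ring with two substituents, placed para to each other. One substituent is an acetate ester, joined to the ring through its oxygen, and its ring carbon stands para to C9. The other substituent is joined to the ring at C9 through O1. The two ring carbons next to C9 each carry a hydrogen. O1 is bonded to C3, so this oxygen links the ring to the imidate carbon. C3 bears a trifluoromethyl group and is double-bonded to N2, and N2 carries a methyl group. Thus the reacting atoms form a chain running from the ring carbon C9 through O1 and C3 to N2, with the trifluoromethyl group on C3 and the methyl group on N2.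

The product keeps the same groups but joins them differently. N2 now has three neighbours: the methyl carbon, C3 and the ring carbon C9. O1 has a single neighbour, C3, and C3 still bears the trifluoromethyl group. Four bonds of the chain are involved. The new bond C9-N2 forms, and C9-O1 breaks, so the aryl group passes from oxygen to nitrogen. O1-C3 rises to a double bond, and C3-N2 drops to a single bond, so the carbon-nitrogen double bond of the imidate gives way to the carbonyl group of the amide. C3 has three neighbours on both sides of the arrow, and so has C9. The acetate ester, the methyl group and the trifluoromethyl group appear unchanged in the product, and none of their bonds is among those that change.

Energies are electronic, at B3LYP-D3(BJ)/def2-SVP in the gas phase, counted from the minimum at the reactant end of the path; how far a bond has come means the share made of its change in Wiberg bond order between the path's two ends. This step's barrier is 44.1 kcal/mol and its reaction energy -19.5 kcal/mol. The saddle point has C9-N2 at 1.93 Å (bond order 0.46) and C9-O1 at 1.81 Å (bond order 0.50). 47%: so far, on the mean, the two forming and breaking bonds have come at the saddle point; over 111 steps of the class, computed alike, the median is 46%, and the middle eight tenths run from 45% to 47%: this step lies at the upper edge of that span, within a point of its end. Halved at the median of their reaction energies, -18.7 kcal/mol, these steps show a median of 46% at the saddle points of the more downhill half and of 46% in the other half: within a point of each other: in this class the two halves do not part; this step is of the more downhill half. Three classes computed alike, in the order of their median reaction energies, each with that median and with the median of how far the bonds have come at its saddle points: 47 steps of the kind a 1,3-dipolar cycloaddition of a nitrile ylide to an alkyne: -91.4 kcal/mol, 16%; this step's own class, 111 steps: -18.7 kcal/mol, 46%; 48 steps of the kind a Nazarov cyclisation: -4.2 kcal/mol, 43%. Eight of ten or more of the steps of this step's class keep within one point of its median; allow for as much on a next step of the class.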